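What does putting an oxygen into the chain on the alkyne do to the barrier of this nitrone cycloaddition?

Start with the drawing. The propyl member reacts as `C=C/[CH:2]=[N+:1](/C)[O-:8].CCCC[C:4]#[CH:3]>>C=C[C@@H:2]1[N:1](C)[O:8][CH:3]=[C:4]1CCCC`, and the methoxymethyl member as `C=C/[CH:2]=[N+:1](/C)[O-:8].COCC[C:4]#[CH:3]>>C=C[C@@H:2]1[N:1](C)[O:8][CH:3]=[C:4]1CCOC`. On the nitrone, C2 carries a vinyl group and a hydrogen, N1 carries a methyl group and the formal positive charge, and O8 carries the formal negative charge. On the alkyne, C3 carries a hydrogen and C4 carries the chain. Two bonds form, C2-C4 and O8-C3. The product is drawn with a five-membered ring.

In both members a methylene group stands on C4. That methylene carries the propyl group in one member and the methoxymethyl group in the other. The two chains differ at one atom, where an oxygen replaces a methylene, three bonds away from C4. The change therefore sits further off, neither on a reacting atom nor next to one.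

The forecaster reasoned that the chain could not conjugate with the triple bond, leaving an inductive effect alone. It expected the ether oxygen to pull electron density from C4 and so raise the barrier slightly. A weak contact between that oxygen and the nitrone could offset this penalty, the forecaster thought. The forecaster concluded that the two barriers would be about the same, and it expected the propyl member to be marginally lower.

The setting, unless another is named: electronic energy, ωB97M-V/def2-TZVP//B3LYP-D3(BJ)/def2-SVP, the gas phase, with a barrier measured from the separated molecules. Now the two barriers. The blind forecast that the two barriers would come out about the same does not hold: the barrier in electronic energy above the separated molecules at ωB97M-V/def2-TZVP//B3LYP-D3(BJ)/def2-SVP in the gas phase for the propyl member, 15.9 kcal/mol, is lower than that for the methoxymethyl member, 17.6 kcal/mol. On the gap, the blind forecast of 0.4 kcal/mol for the gap between the two barriers in electronic energy above the separated molecules at ωB97M-V/def2-TZVP//B3LYP-D3(BJ)/def2-SVP in the gas phase came out 1.3 kcal/mol too small. The barrier in electronic energy above the separated molecules at ωB97M-V/def2-TZVP//B3LYP-D3(BJ)/def2-SVP in the gas phase of the propyl member lies 1.7 kcal/mol below that of the methoxymethyl member.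

Next come the transition states, and the two forming bonds in each. By bond order is meant the Wiberg bond order in the IAO basis, by charge the IAO charge, at B3LYP-D3(BJ)/def2-SVP. O8-C3 and C2-C4 are about equally far along at the transition state of the propyl member, and O8-C3 and C2-C4 are about equally far along at the transition state of the methoxymethyl member. For distances and charges at the reacting atoms, the two members are about the same in the C2-C4 distance, the O8-C3 distance, the charge on C2, the charge on O8, the charge on C4 and the charge on C3, all at the transition state. As for the place on the path, the transition state is early in both members.

Where does the step end? The reaction energy in electronic energy between the separate, relaxed molecules of the two sides at ωB97M-V/def2-TZVP//B3LYP-D3(BJ)/def2-SVP in the gas phase for the methoxymethyl member, -44.2 kcal/mol, and that for the propyl member, -43.6 kcal/mol, are about the same.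

A final look goes to the level of the geometries, where the barrier in electronic energy above the separated molecules at B3LYP-D3(BJ)/def2-SVP in the gas phase for the propyl member, 11.9 kcal/mol, is lower than that for the methoxymethyl member, 13.0 kcal/mol.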